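In the step `CO[C:6](=[O:2])[N-:5][N+:7]#[C:9]c1ccc(C(F)(F)F)cc1>>CO[c:6]1[o:2][c:9](-c2ccc(C(F)(F)F)cc2)[n:7][n:5]1`, a methoxy group and the carbonyl oxygen O2 sit on C6, and a phenyl ring bearing a trifluoromethyl group para to its point of attachment sits on C9. The step drawn here, read from left to right, is a ring closure of an N-acyl nitrile imine to a 1,3,4-oxadiazole. The ring closes through the carbonyl oxygen of the alkoxycarbonyl group on nitrogen, not through that group's alkoxy oxygen. The reactant `CO[C:6](=[O:2])[N-:5][N+:7]#[C:9]c1ccc(C(F)(F)F)cc1` is an open chain that runs from C6 through N5 and N7 to C9. It is neutral overall and carries two formal charges on neighbouring atoms: a negative one on N5 and a positive one on N7. N5 bears no hydrogen. C9 has two partners in this drawing, N7 and the phenyl ring, and C9-N7 is drawn as a triple bond. C6-O2 is drawn as a double bond and N5-C6 as a single bond. The product `CO[c:6]1[n:5][n:7][c:9](-c2ccc(C(F)(F)F)cc2)[o:2]1` is an uncharged molecule built on a five-membered ring. Its ring runs from O2 through C6, N5 and N7 to C9. C9-O2 is the one new bond on the product side, and no bond between two atoms is gone. O2 stands between C6 and C9 in the product, and C9 has three partners: O2, N7 and the phenyl ring. With the ring written in alternating single and double bonds, C6-O2 drops to a single bond. N5-C6 rises to a double bond. C9-N7 drops to a double bond. Neither N5 nor N7 bears a formal charge in the product. The geometries come from B3LYP-D3(BJ)/def2-SVP and stay the same at both levels; electronic energies in the gas phase are used throughout; by reaction energy is meant the difference between the reactant and the product, each at its lowest located minimum. This step's reaction energy is -24.0 kcal/mol at B3LYP/def2-SVP and -24.8 kcal/mol at B3LYP-D3(BJ)/def2-SVP: the reaction energy shifts by -0.8 kcal/mol. Over 134 counted steps of this class, the shift has its median at -0.9 kcal/mol; -1.0 kcal/mol to -0.5 kcal/mol holds eight of ten; among those counted, this step lies inside that span. With a further step of this class in hand, the reaction energy at B3LYP-D3(BJ)/def2-SVP is estimated as the one at B3LYP/def2-SVP less 0.9 kcal/mol, with a margin of 0.4 kcal/mol, that span's farthest reach from its median; the margin is on the shift between the two levels alone, not on how accurate either level is. On this step: -24.0 kcal/mol less 0.9 kcal/mol gives -24.9 kcal/mol; the calculation at B3LYP-D3(BJ)/def2-SVP has -24.8 kcal/mol, a gap of 0.1 kcal/mol, inside the margin. With the geometries unchanged, a better level, ωB97M-V/def2-TZVP, gives this step a reaction energy of -34.9 kcal/mol.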